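`C[C@@H:4]1[CH:1]=[C:6](C(=O)C(F)(F)F)[CH2:8][S:5]1(=O)=O`

The question asks how high the barrier of this step is, and which kind of energy and which starting point that number depends on.

The ring has five atoms: S5, C4, C1, C6 and C8. S5 bears two oxygen atoms. C4 bears a methyl group, and C8 is a methylene carbon. C1 and C6 are joined by the ring double bond, and C6 bears the trifluoroacetyl group. The step as drawn is `C[C@@H:4]1[CH:1]=[C:6](C(=O)C(F)(F)F)[CH2:8][S:5]1(=O)=O>>C/[CH:4]=[CH:1]\[C:6](C(=O)C(F)(F)F)=[CH2:8].O=[S:5]=O`.

As drawn, from left to right, this step is a cheletropic loss of sulfur dioxide from a 3-sulfolene to a diene.

C4-S5 and C8-S5 break, C4-C1 and C6-C8 each rise to a double bond, and C1-C6 drops to a single bond. The forecaster expected the two carbon-sulfur bonds to stretch in a single transition state. The forecaster reasoned that the trifluoroacetyl group should lower that transition state a little through conjugation with the growing diene. It expected the methyl group on C4 to rotate inward, and that rotation should cost energy near the carbon bearing the trifluoroacetyl group. The forecaster reasoned that losing two carbon-sulfur bonds for one additional pi bond should leave the reaction uphill in electronic energy. Conjugation with the carbonyl should soften that cost, while the diene with the inward methyl should be the less stable isomer.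

Barriers are counted from the reactant at its lowest located minimum; unless something else is named they are given in electronic energy, in the gas phase, at ωB97M-V/def2-TZVP//B3LYP-D3(BJ)/def2-SVP.

The calculation places the saddle point at a barrier of 38.8 kcal/mol in electronic energy above the reactant at its lowest located minimum at ωB97M-V/def2-TZVP//B3LYP-D3(BJ)/def2-SVP in the gas phase. The blind forecast of 35.0 kcal/mol for the barrier in electronic energy above the reactant at its lowest located minimum at ωB97M-V/def2-TZVP//B3LYP-D3(BJ)/def2-SVP in the gas phase was 3.8 kcal/mol too low.

The bare electronic energy is only the opening entry, and zero-point energy comes next. Going from electronic energy to electronic energy with zero-point energy at B3LYP-D3(BJ)/def2-SVP in the gas phase lowers the barrier, counted from the reactant at its lowest located minimum, by 2.0 kcal/mol. Counted in this kind of energy, the step has a barrier of 36.8 kcal/mol in electronic energy with zero-point energy above the reactant at its lowest located minimum at ωB97M-V/def2-TZVP//B3LYP-D3(BJ)/def2-SVP in the gas phase.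

The enthalpy of activation is the difference in enthalpy between the transition state and the reactant. For this step it comes to a barrier of 37.2 kcal/mol in enthalpy above the reactant at its lowest located minimum at ωB97M-V/def2-TZVP//B3LYP-D3(BJ)/def2-SVP in the gas phase.

Free energy is the next kind. Going from electronic energy to free energy (harmonic, 1 atm) at B3LYP-D3(BJ)/def2-SVP in the gas phase lowers the barrier, counted from the reactant at its lowest located minimum, by 2.6 kcal/mol. The corresponding value is a barrier of 36.2 kcal/mol in free energy (harmonic, 1 atm) above the reactant at its lowest located minimum at ωB97M-V/def2-TZVP//B3LYP-D3(BJ)/def2-SVP in the gas phase. A change of standard state gives a barrier of 36.2 kcal/mol in free energy (harmonic, 1 M) above the reactant at its lowest located minimum at ωB97M-V/def2-TZVP//B3LYP-D3(BJ)/def2-SVP in the gas phase. The treatment of low modes gives a barrier of 36.3 kcal/mol in free energy (low modes after Grimme, 1 atm) above the reactant at its lowest located minimum at ωB97M-V/def2-TZVP//B3LYP-D3(BJ)/def2-SVP in the gas phase. With both choices made, the step has a barrier of 36.3 kcal/mol in free energy (low modes after Grimme, 1 M) above the reactant at its lowest located minimum at ωB97M-V/def2-TZVP//B3LYP-D3(BJ)/def2-SVP in the gas phase.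

Where does the count start? The minimum at the reactant end of the path is a starting point of its own, and from there the step has a barrier of 38.5 kcal/mol in electronic energy above the minimum at the reactant end of the path at ωB97M-V/def2-TZVP//B3LYP-D3(BJ)/def2-SVP in the gas phase.

Now to where the step leads. The step costs a reaction energy of 15.6 kcal/mol in electronic energy between the minima at the two ends of the path at ωB97M-V/def2-TZVP//B3LYP-D3(BJ)/def2-SVP in the gas phase. The geometry method gives a reaction energy of 3.3 kcal/mol in electronic energy between the minima at the two ends of the path at B3LYP-D3(BJ)/def2-SVP in the gas phase. The separated products show a reaction energy of 20.9 kcal/mol in electronic energy between the separate, relaxed molecules of the two sides at ωB97M-V/def2-TZVP//B3LYP-D3(BJ)/def2-SVP in the gas phase. The blind forecast of 15.0 kcal/mol for the reaction energy in electronic energy between the separate, relaxed molecules of the two sides at ωB97M-V/def2-TZVP//B3LYP-D3(BJ)/def2-SVP in the gas phase was 5.9 kcal/mol too low.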